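`COC(=O)[CH:7]=[N+:5]=[N-:4].CC(=O)N=[C:3]=[S:1]`

Five atoms, C7, N5, N4, S1 and C3, make up the ring in which the bonds change, in the step drawn as `COC(=O)[CH:7]=[N+:5]=[N-:4].CC(=O)N=[C:3]=[S:1]>>COC(=O)[C@H:7]1[N:5]=[N:4][S:1]/[C:3]1=N/C(C)=O`. The step drawn here, read from left to right, is a 1,3-dipolar cycloaddition of a diazo compound to an isothiocyanate. Partner A is `COC(=O)[CH:7]=[N+:5]=[N-:4]`, which bears N4, N5 and C7, and partner B is `CC(=O)N=[C:3]=[S:1]`, which bears S1 and C3.

Reading the drawing, two bonds form: C7-C3 and N4-S1. C7-N5 drops to a single bond, and so does C3-S1. C7 carries the methyl ester group and one hydrogen. C3 carries a double bond to the nitrogen that bears the acetyl group. That leaves me with practical questions. Which new bond gets going first? Which partner hands over electrons? What does it cost to bend each molecule into shape, and how high is the climb?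

Start with the geometry. The optimised saddle point has lengths of 1.93 Å for C7-C3 and 2.67 Å for N4-S1 at the transition state. In the finished ring the same two bonds stand at a C7-C3 distance of 1.53 Å at the product end of the path and an N4-S1 distance of 1.83 Å. Bond orders are Wiberg bond orders in the IAO basis and charges are IAO charges, at B3LYP-D3(BJ)/def2-SVP. How far has each new bond come? C7-C3 has covered 53% of the way to its product bond order at the transition state, while N4-S1 has covered 25% of the way to its product bond order. Along the path C7-C3 changes before N4-S1, and the path has a single stage. This is an early transition state. And the two old double bonds at that point? The saddle point holds C7-N5 with a bond order of 1.15 at the transition state and C3-S1 with a bond order of 1.59.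

Now the electrons. Partner A has given up 0.28 e of charge at the transition state, and partner B has taken up 0.28 e of charge at the transition state. The frontier orbitals point the same way, since the gap from the HOMO of partner B to the LUMO of partner A at B3LYP-D3(BJ)/def2-SVP, 5.4 eV, is larger than the gap from the HOMO of partner A to the LUMO of partner B at B3LYP-D3(BJ)/def2-SVP, 4.9 eV.

Then the cost. For what comes next, energies are given in electronic energy at ωB97M-V/def2-TZVP//B3LYP-D3(BJ)/def2-SVP in the gas phase and a barrier is counted from the separated molecules, unless something else is named. What does each partner pay to reach its shape at the saddle point? The electronic distortion energy of partner B at B3LYP-D3(BJ)/def2-SVP in the gas phase, 22.6 kcal/mol, is larger than that of partner A, 17.9 kcal/mol. Next comes an electronic interaction energy of -27.0 kcal/mol between the two distorted partners at the transition state at B3LYP-D3(BJ)/def2-SVP in the gas phase.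

How high is the climb, then? The calculation gives a 17.0 kcal/mol barrier at ωB97M-V/def2-TZVP//B3LYP-D3(BJ)/def2-SVP in the gas phase, in electronic energy, above the separated molecules. And where does the step end? The ring closes with a reaction energy of -11.4 kcal/mol at ωB97M-V/def2-TZVP//B3LYP-D3(BJ)/def2-SVP in the gas phase, in electronic energy, between the separate, relaxed molecules of the two sides.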